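`COC(=O)[C:1](C#N)=[N+:5]=[N-:2].C[C:6](C1CC1)=[S:4]`

Two new bonds have to be made, C1-S4 and N2-C6, in the reaction `COC(=O)[C:1](C#N)=[N+:5]=[N-:2].C[C:6](C1CC1)=[S:4]>>COC(=O)[C@:1]1(C#N)[N:5]=[N:2][C@:6](C)(C2CC2)[S:4]1`. S4-C6 drops to a single bond, and C1-N5 drops to a single bond.

As drawn, from left to right, this step is a 1,3-dipolar cycloaddition of a diazo compound to a thiocarbonyl group.

The diazo compound `COC(=O)[C:1](C#N)=[N+:5]=[N-:2]` carries an ester group and a cyano group on C1. As drawn, C1 is double-bonded to N5 and N5 is double-bonded to N2, with a formal positive charge on N5 and a formal negative charge on N2. The thiocarbonyl compound `C[C:6](=[S:4])C1CC1` carries a methyl group and a cyclopropyl ring on C6, and S4 is double-bonded to C6.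

The product `COC(=O)[C@:1]1(C#N)[N:5]=[N:2][C@:6](C)(C2CC2)[S:4]1` holds a ring of five atoms. That ring runs from C1 through N5, N2, C6 and S4 and back to C1. In it, N5 and N2 are joined by a double bond, and the drawing has lost both formal charges. S4 now links C6 to C1, which keeps its ester and cyano groups.

Energies and bond orders come in from here on. Unless something else is named, an energy here is an electronic energy at B3LYP-D3(BJ)/def2-SVP in the gas phase and a barrier is counted from the complex of the two partners. The bond orders are of Wiberg's kind, in the IAO basis.

On the way up, the atoms to look at are C1 and S4, and then N2 and C6. 26% into the stretch of the path in which the bonds change, the electronic energy at B3LYP-D3(BJ)/def2-SVP in the gas phase stands at 15.0 kcal/mol above the complex of the two partners; C1-S4 is 2.58 Å long (bond order 0.16), N2-C6 is 2.27 Å long (0.20).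

Where on the path does the transition state lie? The transition state comes at 45% of the stretch of the path in which the bonds change.

How far have the bond changes come at that saddle point? Judged by how far the bond changes have come at the transition state, 39% on average (under 40% early, over 60% late), the transition state is early; the per cent of the stretch says where it lies on the way, which is another measure.

And how high does it stand? The calculation places it at a 17.8 kcal/mol barrier above the complex of the two partners, in electronic energy at B3LYP-D3(BJ)/def2-SVP in the gas phase. Beside it stands a 20.5 kcal/mol barrier above the complex of the two partners, in electronic energy at ωB97M-V/def2-TZVP//B3LYP-D3(BJ)/def2-SVP in the gas phase.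

Do C1-S4 and N2-C6 change one after the other, or as a pair? Along the path N2-C6 and C1-S4 change together. The path runs in one stage.

How do the two new bonds compare at the transition state? N2-C6 and C1-S4 are about equally far along at the transition state.

Where along the stretch is each of them midway through its change? C1-S4 is half changed at 55% of the stretch of the path in which the bonds change, and N2-C6 is half changed at 52% of that stretch.

Beyond the transition state, the atoms to watch are again C1, S4, N2 and C6. 76% into the stretch of the path in which the bonds change, the electronic energy at B3LYP-D3(BJ)/def2-SVP in the gas phase stands at 8.2 kcal/mol above the complex of the two partners; C1-S4 is 2.15 Å long (bond order 0.71), N2-C6 is 1.71 Å long (0.78).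

At 76% of that stretch the path is not yet at its end: the energy there lies 14.6 kcal/mol above the minimum at the product end of the path. The step has a reaction energy of -6.4 kcal/mol between the minima at the two ends of the path, in electronic energy at B3LYP-D3(BJ)/def2-SVP in the gas phase. B3LYP-D3(BJ)/def2-SVP puts this step's reaction energy too high: on the same geometries ωB97M-V/def2-TZVP gives -13.9 kcal/mol.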